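How far along its path does the saddle point of this step lie, and does it stand where the saddle points of its class stand?

Let us begin at the reactant end of the path, before any bond has started to change, with the reaction as drawn: `C[C:6]#[C:4]C.C[B:1](C)[Br:5]>>C/[C:6](=[C:4](\C)[Br:5])[B:1](C)C`. On the left stand two separate molecules. One is an alkyne, `C[C:6]#[C:4]C`, a chain of four carbons whose two inner atoms, C6 and C4, are joined by a triple bond. Each of these two carbons carries one methyl group beside the triple bond, and the molecule reads the same from either end. The labels C6 and C4 therefore mark two carbons of the same kind. The other molecule is dimethylboron bromide, `C[B:1](C)[Br:5]`. Its boron atom, B1, carries two methyl groups and the bromine atom Br5: three bonds at boron, and no formal charge on any atom. On the right stands a single molecule, `CB(C)/C(C)=C(/C)Br`, an alkene with four substituents and no hydrogen on either alkene carbon.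

The step drawn here, read from left to right, is a haloboration of an alkyne, boron and the halogen adding to one side over four centres.

Now take the reacting atoms one at a time, as you would with a pencil. Boron goes to C6: the bond C6-B1 forms. Bromine goes to the neighbouring carbon: the bond C4-Br5 forms. Bromine and boron part company: the bond B1-Br5 breaks. That makes two bonds that form and one that breaks, over the four atoms C6, C4, B1 and Br5. Between the two carbons, C6-C4 is drawn triple on the left and double on the right.

Next, look at what stays in place. C6 keeps its methyl group, and so does C4. B1 keeps both of its methyl groups, and in the product its three bonds go to those two methyl groups and to C6. Beyond one another, the reacting atoms bear methyl groups and nothing else. The alkene carbon C6 therefore carries a methyl group and a dimethylboryl group, and the alkene carbon C4 carries a methyl group and a bromine atom. In the product as drawn, the two methyl groups on C6 and C4 stand cis to one another, and every atom is neutral.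

At B3LYP-D3(BJ)/def2-SVP in the gas phase: electronic energies, counted from the complex of the two partners; a bond's progress is the share made of its change in Wiberg bond order between the path's two ends. 15.2 kcal/mol is the barrier, -6.5 kcal/mol the reaction energy. The saddle point in numbers: C6-B1 1.71 Å (bond order 0.64), C4-Br5 2.65 Å (bond order 0.21) and B1-Br5 2.19 Å (bond order 0.72). On the mean the three forming and breaking bonds have come 44% of their way at the saddle point; the 35 steps of its class computed alike show a median of 41%, eight of ten between 36% and 46%: this step lies inside that span. Up to a reaction energy of -12.2 kcal/mol, their median, these steps make up the more downhill half, with saddle points at a median of 40%; the other half at 43%: in this class the bonds have come less far at the saddle points of the more downhill steps; this step is of the less downhill half. Three classes computed alike, in the order of their median reaction energies, each with that median and with the median of how far the bonds have come at its saddle points: 39 steps of the kind a ring closure of an N-imidoyl nitrile imine to a 4H-1,2,4-triazole: -50.8 kcal/mol, 11%; this step's own class, 35 steps: -12.2 kcal/mol, 41%; 189 steps of the kind a loss of dihydrogen from a five-membered ring (a 1,4-elimination across the ring): +10.5 kcal/mol, 47%. A next step of this step's class has 5 points to allow for around the class's median: eight of ten or more of its steps keep within that; less far the more downhill that next step is.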